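`N#Cc1ccc([C:2]#[N+:8][N-:10][C:1]2=[C:6]([CH3:7])CCC2)cc1`

H7-C2 has to be made and H7-C7 has to be broken, and the whole change is drawn in `N#Cc1ccc([C:2]#[N+:8][N-:10][C:1]2=[C:6]([CH3:7])CCC2)cc1>>N#Cc1ccc(/[CH:2]=[N:8]/[N:10]=[C:1]2/CCC[C:6]2=[CH2:7])cc1`. The step drawn here, read from left to right, is a [1,6] shift of hydrogen from a methyl group, cis to the dipole on the far carbon of the vinyl group, to the nitrile carbon of an N-vinyl nitrile imine, giving an azine. This shift is one of two rival steps of this nitrile imine, and this calculation does not show it to beat the other, ring closure to a 4H-pyrazole.

Start at the left-hand structure. C2 is the nitrile carbon: it carries a benzene ring with a cyano group para to it, and it has a triple bond to N8. N8 bears the formal plus charge and its neighbour N10 bears the formal minus charge. N10 is bonded to C1, a member of a five-membered ring of carbons, and C1 has a double bond to C6, the next ring carbon. C6 carries the methyl group C7, and H7 is one of the three hydrogens on C7.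

H7 passes from C7 to C2, the two ends of the six-atom chain C7, C6, C1, N10, N8, C2. C2 then carries the former H7 along with the aryl ring, and N8-C2 is drawn as a double bond in the product. C1-N10 rises to a double bond, C6-C1 drops to a single bond, and C7-C6 rises to a double bond. C7 is now a methylene end with two hydrogens, exocyclic on C6. In the product, neither N8 nor N10 carries a formal charge.

The level is B3LYP-D3(BJ)/def2-SVP throughout, and the kind of energy is electronic; every structure stays as optimised in the gas phase; a solvent model changes the energy alone; barriers are heights above the reactant at its lowest located minimum. This step's barrier is 26.3 kcal/mol in the gas phase and 26.1 kcal/mol in a conductor-like polarizable continuum model of toluene: a change of -0.2 kcal/mol. Among the steps counted for the class, 99 in all, a median shift of -0.3 kcal/mol is found, and a span of -0.5 kcal/mol to -0.1 kcal/mol for eight of ten; this step is one of the counted; it lies within that span. Where a further step of this class comes in, take 0.3 kcal/mol off the value in the gas phase, and the result estimates that step's barrier in the conductor-like model of toluene; that estimate has a margin of 0.2 kcal/mol (so far does the span reach from its median); the margin is as wide as the shift scatters in the class and says nothing of a model's accuracy; more than half of the median shift is margin here (0.2 kcal/mol of 0.3 kcal/mol): the direction carries to a further step, the size much less so. Carried out on this step, the rule gives 26.3 kcal/mol less 0.3 kcal/mol, that is 26.0 kcal/mol; the calculation in the conductor-like model of toluene gives 26.1 kcal/mol; the gap, 0.1 kcal/mol, lies inside the margin; without the 0.3 kcal/mol of the rule the gap is 0.2 kcal/mol.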